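Let us stand at the board and read the groups on the reacting atoms straight off the drawing: `Clc1ccc([C:5]#[N+:2][S-:4])cc1.CC(=O)O[CH:9]=[CH2:1]>>CC(=O)O[C@@H:9]1[S:4][N:2]=[C:5](c2ccc(Cl)cc2)[CH2:1]1`. C5 carries a chlorophenyl ring and is bonded to N2, and N2 is bonded to S4. The formal charges are positive on N2 and negative on S4. On the other partner, C9 carries the acetoxy group through its oxygen, while C1 is a methylene end with hydrogens alone. Two bonds form, C5-C1 and S4-C9. C1-C9 drops to a single bond, and C5-N2 drops from a triple to a double bond. The product as drawn holds a five-membered ring of sulfur, nitrogen and three carbon atoms.

As drawn, from left to right, this step is a 1,3-dipolar cycloaddition of a nitrile sulfide to an alkene.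

We look for the saddle point and the minima on both sides of it at B3LYP-D3(BJ)/def2-SVP. We then take those geometries as they stand and run single points at B3LYP/6-31G(d) and at ωB97X-D/def2-TZVP. So what do we want to ask? How high is the saddle point above the two separated molecules? How far does that number differ from level to level? What does the reaction energy come to at each of them?

Unless something else is named, an energy here is an electronic energy at B3LYP-D3(BJ)/def2-SVP in the gas phase, and a barrier is counted from the separated molecules.

We take the shifts before the barriers. For our first single point, in electronic energy in the gas phase, the change from B3LYP-D3(BJ)/def2-SVP to B3LYP/6-31G(d)//B3LYP-D3(BJ)/def2-SVP raises the barrier, counted from the separated molecules, by 8.5 kcal/mol. Turning to our second single point, in electronic energy in the gas phase, the change from B3LYP-D3(BJ)/def2-SVP to ωB97X-D/def2-TZVP//B3LYP-D3(BJ)/def2-SVP raises the barrier, counted from the separated molecules, by 6.6 kcal/mol.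

Now the barriers themselves, in the same sequence of levels, beginning with the geometry's own. In the calculation, the barrier in electronic energy above the separated molecules in the gas phase, always with the saddle point and the minima on both sides as optimised at B3LYP-D3(BJ)/def2-SVP, comes to 3.5 kcal/mol at B3LYP-D3(BJ)/def2-SVP, 12.0 kcal/mol at B3LYP/6-31G(d) and 10.1 kcal/mol at ωB97X-D/def2-TZVP.

Now we set the two sides of the drawn reaction against each other, with the new ring closed in the product. The level of our geometries gives a reaction energy in electronic energy between the separate, relaxed molecules of the two sides at B3LYP-D3(BJ)/def2-SVP in the gas phase that comes to -45.9 kcal/mol. Our first single point brings a reaction energy in electronic energy between the separate, relaxed molecules of the two sides at B3LYP/6-31G(d)//B3LYP-D3(BJ)/def2-SVP in the gas phase that comes to -38.9 kcal/mol. The second single point brings a reaction energy in electronic energy between the separate, relaxed molecules of the two sides at ωB97X-D/def2-TZVP//B3LYP-D3(BJ)/def2-SVP in the gas phase that comes to -50.4 kcal/mol.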